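`CN(C)C(=O)[C:5]1=[CH:7][CH2:8][CH2:6]1>>CN(C)C(=O)[C:5]([CH:7]=[CH2:8])=[CH2:6]`

`N#Cc1cccc([C:5]2=[CH:7][CH2:8][CH2:6]2)c1>>N#Cc1cccc([C:5]([CH:7]=[CH2:8])=[CH2:6])c1`

Taken from left to right as drawn, the one reaction is an electrocyclic ring opening of a cyclobutene and so is the other.

One thing differs between the two structures: the group on C5, a dimethylcarbamoyl group in the dimethylcarbamoyl member and a 3-cyanophenyl group in the 3-cyanophenyl member. Left-hand side, in both: a four-membered ring of C5, C7, C8 and C6, with the double bond at C5-C7 and with C6 and C8 as the two ring methylene carbons. Right-hand side, in both: an open-chain diene, where C5 carries the terminal methylene C6 and a vinyl arm made of C7 and C8. Reading left against right, C8-C6 is gone. C5-C6 rises to a double bond, C8-C7 rises to a double bond, and C7-C5 drops to a single bond. The group stands directly on C5 on both sides, so it sits on an atom whose bonds change: on the left a ring carbon of the double bond, on the right the inner diene carbon joined to C6 and C7. In the dimethylcarbamoyl member the carbonyl carbon is bonded to C5, with the oxygen and the amide nitrogen one bond beyond it. In the 3-cyanophenyl member a benzene ring carbon is bonded to C5, and the cyano group stands meta to that carbon.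

The four numbers rest on the structures optimised at B3LYP-D3(BJ)/def2-SVP, on which the harmonic frequencies are computed at the same level; one definition serves both members: right-hand side less left-hand side, taken between the reactant and the product, each at its lowest located minimum; neither the level nor the medium changes: each number is a reaction energy at B3LYP-D3(BJ)/def2-SVP in the gas phase; two reaction energies within 1.0 kcal/mol of each other are too close to call; otherwise the more negative one is named as the lower; each free energy is that of ideal gases at 1 atm and 298.15 K.

Taken in electronic energy, the reaction energy is -8.1 kcal/mol in the dimethylcarbamoyl member's case and -5.9 kcal/mol in the 3-cyanophenyl member's; the difference comes to 2.2 kcal/mol, and the lower value belongs to the dimethylcarbamoyl member.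

In free energy the reaction energy of the dimethylcarbamoyl member is -9.3 kcal/mol and that of the 3-cyanophenyl member -6.9 kcal/mol; the two differ by 2.4 kcal/mol, with the dimethylcarbamoyl member the lower.

On paper, the 3-cyanophenyl member's reaction forwards and the dimethylcarbamoyl member's backwards add up to an exchange, whose energy is the 3-cyanophenyl member's reaction energy less the dimethylcarbamoyl member's.

From electronic energy to free energy, -1.2 kcal/mol is the shift of the dimethylcarbamoyl member's reaction energy and -1.0 kcal/mol that of the 3-cyanophenyl member's; the difference reads +2.2 kcal/mol in electronic energy and +2.4 kcal/mol in free energy and so changes by 0.2 kcal/mol.

In this class, where 177 pairs of 120 reactions are counted, the median sizes are 1.2 kcal/mol for the shift of a reaction energy and 0.4 kcal/mol for the change of a difference; in eight pairs out of ten the change stays at 0.7 kcal/mol or less; ranking is possible in electronic energy for 114 pairs: in free energy the ranking comes out the same in 108, opposite in none, too close to call in 6; that count includes this pair.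

If the pair is a new one of this class, the difference in free energy can be put equal to the one in electronic energy, a rule that is off by 0.7 kcal/mol or less eight times out of ten; the lower member stays the lower in 108 of 114 pairs that can be ranked; for a single reaction energy the median shift is 1.2 kcal/mol, two times the difference's 0.4 kcal/mol or more; agreement between the two settings is counted; the accuracy of the harmonic treatment is a separate matter.

This pair's own difference changes by 0.2 kcal/mol between the two settings, within the rule's 0.7 kcal/mol; the ranking is the same both times: the dimethylcarbamoyl member lies lower in electronic energy and in free energy.

How often such an estimate holds was counted on some computed cases of the class; for further cases it may hold less often.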